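The question is what barrier, what lengths of the forming bonds and what kind of transition state belong to the step `O=c1o[cH:2][cH:3][cH:4][cH:8]1.CS/[CH:6]=[CH:7]/C>>CS[C@@H:6]1[C@H:8]2C(=O)O[C@H:2]([CH:3]=[CH:4]2)[C@H:7]1C`.

The forecaster thought that the ring would be an electron-poor partner with a lactone carbonyl in conjugation with its carbons. It reasoned that this ring would pay an energetic price on losing its delocalization. The forecaster argued that the methylthio group on C6 would act as a donor and build up nucleophilic character on C7. The methyl group on C7 should add a small further push. The forecaster expected the sulfur group to polarize the alkene strongly, and it expected the two new bonds to differ clearly in length at the saddle point. C2-C7 should be the shorter of them. C8-C6 should be the longer one because the sulfur-bearing carbon would hold back. The forecaster judged that the alkene would be only mildly activated, and it reasoned that no solvent help would be at hand. Those points, along with the lost delocalization, should all go into the barrier above the complex. The forecaster expected moderate exothermicity and incomplete bond formation at the saddle point, and it concluded that the transition state would be central.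

As drawn, from left to right, this step is a Diels-Alder reaction of a 2-pyrone with an alkene.

Partner A is `O=c1[cH:8][cH:4][cH:3][cH:2]o1`, which bears C2, C3, C4 and C8, and partner B is `C/[CH:7]=[CH:6]/SC`, which bears C6 and C7.

Partner A is a ring of six atoms that holds its ester group inside the ring. C2 stands next to the ring oxygen, and C8 stands next to the carbonyl carbon. In partner B, C6 carries the sulfur and C7 carries the methyl group. The drawn product has a new ring of six carbon atoms, bridged by the lactone group. Two bonds form, C8-C6 and C2-C7. As drawn, C4-C3 rises to a double bond, while C8-C4, C3-C2 and C6-C7 each drop to a single bond.

Now the calculation, beginning with the shape of the path. The path runs in one stage.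

The geometry of the saddle point comes next. At the oxygen end of the ring, the optimised structure has a C2-C7 distance of 1.89 Å at the transition state, set against a C2-C7 distance of 1.55 Å at the product end of the path. The blind forecast of 2.15 Å for C2-C7 at the transition state proved 0.26 Å too long.

At the carbonyl end of the ring, the computed geometry has a C8-C6 distance of 2.71 Å, set against a C8-C6 distance of 1.56 Å at the product end of the path. The blind forecast of 2.50 Å for C8-C6 at the transition state proved 0.21 Å too short.

Distances alone leave open how far the electrons have moved, so bond orders are the next thing to read. The bond orders are of Wiberg's kind, in the IAO basis and the charges are IAO charges, at B3LYP-D3(BJ)/def2-SVP. The saddle point carries C2-C7 with a bond order of 0.56 at the transition state and C8-C6 with a bond order of 0.21. Within the ring the structure shows C4-C3 with a bond order of 1.49, C8-C4 with a bond order of 1.40 and C3-C2 with a bond order of 1.24. Between the alkene carbons stands C6-C7 with a bond order of 1.34. Set against the two ends of the path, C2-C7 has made 58% of its change in bond order, and C8-C6 has made 22% of its change in bond order. The two forming bonds have made 40% of their change in bond order on average. The blind forecast that the transition state would be central holds: the transition state is central. As for the sequence of the two, along the path C8-C6 lags behind C2-C7.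

What do the frontier orbitals of the two molecules offer each other? Partner B brings the HOMO of partner B at -5.7 eV at B3LYP-D3(BJ)/def2-SVP, and partner A brings the LUMO of partner A at -1.9 eV at B3LYP-D3(BJ)/def2-SVP. In the opposite direction, the calculation places the HOMO of partner A at -6.7 eV at B3LYP-D3(BJ)/def2-SVP and the LUMO of partner B at 0.2 eV at B3LYP-D3(BJ)/def2-SVP. The gap from the HOMO of partner B to the LUMO of partner A at B3LYP-D3(BJ)/def2-SVP, 3.7 eV, is smaller than the gap from the HOMO of partner A to the LUMO of partner B at B3LYP-D3(BJ)/def2-SVP, 6.9 eV. Counted over each whole molecule, partner B has given up 0.21 e of charge at the transition state, and partner A has taken up 0.21 e of charge at the transition state.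

The energy of the saddle point is the remaining question. Here the level is ωB97M-V/def2-TZVP//B3LYP-D3(BJ)/def2-SVP in the gas phase, energies are told in electronic energy and a barrier is measured from the complex of the two partners, save where something else is named. Reaching the saddle-point shape costs each partner energy, and the electronic distortion energy of partner B at B3LYP-D3(BJ)/def2-SVP in the gas phase, 14.9 kcal/mol, is smaller than that of partner A, 24.2 kcal/mol. Against that cost stands an electronic interaction energy of -25.0 kcal/mol between the two distorted partners at the transition state at B3LYP-D3(BJ)/def2-SVP in the gas phase. The 24.2 kcal/mol of electronic energy to distort partner A, the 14.9 kcal/mol of electronic energy to distort partner B and the electronic interaction energy of -25.0 kcal/mol between them add up to the barrier of 14.1 kcal/mol in electronic energy above the separated molecules at B3LYP-D3(BJ)/def2-SVP in the gas phase. The same saddle point also carries a barrier of 22.9 kcal/mol at B3LYP-D3(BJ)/def2-SVP in the gas phase, in electronic energy, above the complex of the two partners. The depth of the complex is no sharp number here: in a double-zeta basis close partners borrow each other's basis functions, and that lowers both the complex and the transition state by a few kcal/mol against the separated molecules.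

The step as a whole ends with a -24.1 kcal/mol reaction energy at ωB97M-V/def2-TZVP//B3LYP-D3(BJ)/def2-SVP in the gas phase, in electronic energy, between the minima at the two ends of the path.

Now the climb itself, where the calculation arrives at a barrier of 25.6 kcal/mol at ωB97M-V/def2-TZVP//B3LYP-D3(BJ)/def2-SVP in the gas phase, in electronic energy, above the complex of the two partners. The blind forecast of 27.0 kcal/mol for the barrier in electronic energy above the complex of the two partners at ωB97M-V/def2-TZVP//B3LYP-D3(BJ)/def2-SVP in the gas phase proved 1.4 kcal/mol too high, which counts as a hit.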